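The bonds at stake can be read from `O=[S:7]1(=O)[CH2:4][CH:6]=[CH:5][C@H:2]1c1ccc(Br)cc1>>O=[S:7]=O.Brc1ccc(/[CH:2]=[CH:5]/[CH:6]=[CH2:4])cc1`. C4-S7 breaks and C2-S7 breaks, so the ring opens at both of its bonds to sulfur. C4-C6 rises to a double bond, C5-C2 rises to a double bond, and C6-C5 drops to a single bond. No atoms that were apart are joined. The sulfur leaves with its two oxygens, and the ring carrying the bromine stays on C2.

The step drawn here, read from left to right, is a cheletropic loss of sulfur dioxide from a 3-sulfolene to a diene.

What has to be known before anyone quotes a barrier for this step? How high does the saddle point stand? In what kind of energy is that height counted, and from which zero? Is one number enough?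

A number needs its convention, and here the level is ωB97M-V/def2-TZVP//B3LYP-D3(BJ)/def2-SVP in the gas phase and the energies are given in electronic energy, unless something else is named; a barrier is counted from the reactant at its lowest located minimum. The calculation finds a barrier in electronic energy above the reactant at its lowest located minimum at ωB97M-V/def2-TZVP//B3LYP-D3(BJ)/def2-SVP in the gas phase that comes to 29.4 kcal/mol. That figure leaves the vibrations of the molecule out of account. What has to be asked once they enter?

Zero-point energy brings a barrier in electronic energy with zero-point energy above the reactant at its lowest located minimum at ωB97M-V/def2-TZVP//B3LYP-D3(BJ)/def2-SVP in the gas phase that comes to 27.6 kcal/mol. Heat is the next thing a sceptic asks about, and enthalpy gives a barrier in enthalpy above the reactant at its lowest located minimum at ωB97M-V/def2-TZVP//B3LYP-D3(BJ)/def2-SVP in the gas phase that comes to 28.0 kcal/mol. Next comes free energy, and with it the question of how the vibrations are treated. The harmonic treatment yields a barrier in free energy (harmonic, 1 atm) above the reactant at its lowest located minimum at ωB97M-V/def2-TZVP//B3LYP-D3(BJ)/def2-SVP in the gas phase that comes to 26.7 kcal/mol.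

The soft vibrations deserve a second look. The treatment of low modes after Grimme places the entropy of each vibration between that of a harmonic oscillator and that of a free rotor, closer to the rotor the softer the vibration, while zero-point energy and enthalpy stay harmonic. This treatment puts the step at a barrier in free energy (low modes after Grimme, 1 atm) above the reactant at its lowest located minimum at ωB97M-V/def2-TZVP//B3LYP-D3(BJ)/def2-SVP in the gas phase that comes to 26.9 kcal/mol.

What does the standard state do? The harmonic treatment now comes with a barrier in free energy (harmonic, 1 M) above the reactant at its lowest located minimum at ωB97M-V/def2-TZVP//B3LYP-D3(BJ)/def2-SVP in the gas phase that comes to 26.7 kcal/mol. The low modes after Grimme come with a barrier in free energy (low modes after Grimme, 1 M) above the reactant at its lowest located minimum at ωB97M-V/def2-TZVP//B3LYP-D3(BJ)/def2-SVP in the gas phase that comes to 26.9 kcal/mol.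

Where, then, does the count begin? One molecule enters this step, so there are no two partners to separate and no complex to count from. Every figure so far starts at the reactant at its lowest located minimum. The path has a minimum of its own at the reactant end, and from it the count is a barrier in electronic energy above the minimum at the reactant end of the path at ωB97M-V/def2-TZVP//B3LYP-D3(BJ)/def2-SVP in the gas phase that comes to 29.4 kcal/mol.

What remains is where the step leads, and its products are `O=S=O` and `C=C/C=C/c1ccc(Br)cc1`. The step ends with a reaction energy in electronic energy between the minima at the two ends of the path at ωB97M-V/def2-TZVP//B3LYP-D3(BJ)/def2-SVP in the gas phase that comes to 10.7 kcal/mol. The same path carries a reaction energy in electronic energy between the minima at the two ends of the path at B3LYP-D3(BJ)/def2-SVP in the gas phase that comes to -2.3 kcal/mol.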